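How high is the barrier when one water carries the protons across this molecule, and what does the saddle point look like?

Let us take it slowly. The forecaster who tried this blind could see the structures, the bonds that change, the level and the medium, and it could see no number of the calculation. Start where it started, with the step as drawn: `CC(C)=C([NH3+:2])[O-:6].[OH2:8]>>CC(C)=C([NH2:2])[OH:6].[OH2:8]`. As drawn, from left to right, this step is a proton transfer step of an addition of a nitrogen nucleophile to a heterocumulene (the proton moves in the zwitterion over one relay molecule). Partner A is `CC(C)=C([NH3+:2])[O-:6]`, which bears N2, O6 and H2, and partner B is `[OH2:8]`, which bears H8 and O8. In partner A, N2 bears a formal positive charge and O6 a formal negative charge, and the same carbon holds both. That carbon is doubly bonded to the carbon that carries the two methyl groups. H2 moves from N2 to O8, and H8 moves from O8 to O6. In terms of bonds, H2-O8 forms and O6-H8 forms, while H2-N2 breaks and O8-H8 breaks. The carbon skeleton stays as drawn, and partner B comes out as water again.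

The forecaster reasoned that the ammonium end would give up a proton readily and that the oxide end would take one up strongly. It argued that a relay through one water between two such ends should have a small barrier. It expected the water to bind to both charged ends beforehand, and it expected the saddle point to lie above the separated molecules by a small margin. The forecaster judged O6 to be the stronger base and expected H2 to stay close to N2, at a long distance from O8. The forecaster reasoned that the step would be strongly downhill because the separation of charge would be lost. A strongly downhill step with a small barrier should have an early transition state, the forecaster concluded.

Now for the calculation, and a word on what its energies are. What follows is electronic energy at ωB97M-V/def2-TZVP on geometries from B3LYP-D3(BJ)/ma-def2-SVP (with p functions on hydrogen) in a conductor-like polarizable continuum model of water wherever nothing else is named, with each barrier counted from the separated molecules; the geometries were optimised in that medium too. For the step as a whole, the calculation gives a reaction energy in electronic energy between the separate, relaxed molecules of the two sides at ωB97M-V/def2-TZVP//B3LYP-D3(BJ)/ma-def2-SVP (with p functions on hydrogen) in a conductor-like polarizable continuum model of water that comes to -10.3 kcal/mol. The climb to the saddle point comes out as a barrier of 7.5 kcal/mol in electronic energy above the complex of the two partners at ωB97M-V/def2-TZVP//B3LYP-D3(BJ)/ma-def2-SVP (with p functions on hydrogen) in a conductor-like polarizable continuum model of water. The same saddle point has a barrier of -0.3 kcal/mol in electronic energy above the separated molecules at ωB97M-V/def2-TZVP//B3LYP-D3(BJ)/ma-def2-SVP (with p functions on hydrogen) in a conductor-like polarizable continuum model of water. The blind forecast of 3.0 kcal/mol for the barrier in electronic energy above the separated molecules at ωB97M-V/def2-TZVP//B3LYP-D3(BJ)/ma-def2-SVP (with p functions on hydrogen) in a conductor-like polarizable continuum model of water came out 3.3 kcal/mol too high. The separated molecules first bind to a complex that lies 7.8 kcal/mol below them; the saddle point lies above that complex and below the separated molecules: hence the minus sign.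

Next, the geometry around H2. The optimised structures have H2-N2 measuring 1.04 Å at the reactant end of the path and H2-N2 measuring 1.12 Å at the transition state. The forecast of 1.15 Å for H2-N2 came out 0.03 Å too long, which counts as a hit. On the water side, the saddle point has H2-O8 measuring 1.47 Å. The forecast of 1.40 Å for H2-O8 came out 0.07 Å too short, which counts as a hit. Turning to H8, the saddle point has O8-H8 measuring 1.35 Å and O6-H8 measuring 1.11 Å.

How far has each bond come at that point? A word on the scale comes in here: the charges are IAO charges and the bond orders are of Wiberg's kind, in the IAO basis, at B3LYP-D3(BJ)/ma-def2-SVP (with p functions on hydrogen). Around H2 the calculation has a bond order of 0.64 for H2-N2 at the transition state and a bond order of 0.25 for H2-O8. Around H8 it has a bond order of 0.35 for O8-H8 and a bond order of 0.54 for O6-H8. Charge travels as well: partner A has given up 0.21 e of charge at the transition state, and partner B has taken up 0.21 e of charge at the transition state. At O6 the path has -0.68 e on O6 at the reactant end of the path and -0.58 e on O6 at the transition state. At O8 it has -0.78 e on O8 at the reactant end of the path and -0.87 e on O8 at the transition state. Put as progress, O6-H8 has covered 62% of the way to its product bond order, and O8-H8 has covered 59% of the way to its product bond order. For the two bonds at H2, H2-O8 has covered 26% of the way to its product bond order, and H2-N2 has covered 25% of the way to its product bond order. The four forming and breaking bonds have made 43% of their change in bond order on average. The blind forecast that the transition state would be early does not hold: the transition state is central.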